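The forecaster had the drawn structures of the two molecules and the bonds that change, and it had no calculated number of any kind: no length, no energy, no orbital level. The step on the page is `C/[N+:9]([CH2-:8])=[CH:1]/[C:10](C)=[O:5].C[C:3]#[C:6]C=O>>C[N:9]1[CH2:8][C:6](C=O)=[C:3](C)[C@H:1]1[C:10](C)=[O:5]`. The step drawn here, read from left to right, is a 1,3-dipolar cycloaddition of an azomethine ylide to an alkyne. Partner A is `[CH2-:8]/[N+:9](C)=[CH:1]\[C:10](C)=[O:5]`, which bears C1, O5, C8, N9 and C10, and partner B is `C[C:3]#[C:6]C=O`, which bears C3 and C6.

Read the drawing the way a bench chemist would. N9 sits between two carbons. C8 is a bare methylene end, while C1 carries one hydrogen and an acetyl group, whose carbonyl is C10-O5. In partner B, C6 carries the formyl group and C3 carries a methyl group. C1-C3 and C8-C6 are the two new bonds. C3-C6 is triple in partner B and double in the product, and C1-N9 is double in partner A and single in the product. The product as drawn has a five-membered ring.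

From these structures the forecaster expected C8 to be the stronger nucleophile, with the acetyl group weakening the C1 end, but this was probably a mistake, since the enolate-like carbon, here C1, is usually the nucleophilic end of such an ylide. The forecaster mistakenly reasoned that the formyl group should make C6 the electrophilic carbon of the triple bond, a role that in fact falls to the far carbon, C3. It concluded that C8-C6 should be the short contact at the transition state and that C1-C3 should still be long. The forecaster judged that the ylide and the activated alkyne should react readily, and that the acetyl group should temper this somewhat. The forecaster expected an early transition state, since the reaction should be strongly exothermic and the forming bonds should still be long.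

Now to the calculation. Unless something else is named, an energy here is an electronic energy at ωB97M-V/def2-TZVP on geometries from B3LYP-D3(BJ)/def2-SVP in the gas phase and a barrier is counted from the complex of the two partners. The saddle point has a single imaginary frequency of 296i cm-1, and the path runs in one stage.

On the acetyl side, the optimised structure has a C1-C3 distance of 2.23 Å at the transition state. The forecast of 2.60 Å for C1-C3 proved 0.37 Å too long. The methylene side of the same structure shows a C8-C6 distance of 2.45 Å. The forecast of 2.20 Å for C8-C6 proved 0.25 Å too short. In the finished ring the two new bonds stand at a C1-C3 distance of 1.52 Å at the product end of the path and a C8-C6 distance of 1.50 Å.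

The orbitals come next, starting with the filled ones. The calculation places the HOMO of partner A at -5.2 eV at B3LYP-D3(BJ)/def2-SVP and the HOMO of partner B at -7.4 eV at B3LYP-D3(BJ)/def2-SVP. On the empty side stand the LUMO of partner A at -1.3 eV at B3LYP-D3(BJ)/def2-SVP and the LUMO of partner B at -1.8 eV at B3LYP-D3(BJ)/def2-SVP. Pairing them across the two molecules, the gap from the HOMO of partner B to the LUMO of partner A at B3LYP-D3(BJ)/def2-SVP, 6.1 eV, is larger than the gap from the HOMO of partner A to the LUMO of partner B at B3LYP-D3(BJ)/def2-SVP, 3.4 eV.

Getting both molecules into shape for the saddle point has a price. The electronic distortion energy of partner A at B3LYP-D3(BJ)/def2-SVP in the gas phase, 10.0 kcal/mol, is smaller than that of partner B, 11.1 kcal/mol. Against that price stands an electronic interaction energy of -22.5 kcal/mol between the two distorted partners at the transition state at B3LYP-D3(BJ)/def2-SVP in the gas phase.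

Then the height of the climb. Keeping the structures of the saddle point and of the minima on both sides as B3LYP-D3(BJ)/def2-SVP gave them, the barrier in electronic energy above the complex of the two partners in the gas phase is 11.8 kcal/mol at B3LYP-D3(BJ)/def2-SVP, 11.6 kcal/mol at M06-2X/def2-TZVP, 9.6 kcal/mol at PBE0-D3(BJ)/def2-SVP, 12.2 kcal/mol at ωB97X-D/6-311+G(d,p) and 11.7 kcal/mol at ωB97M-V/def2-TZVP. The blind forecast of 9.0 kcal/mol for the barrier in electronic energy above the complex of the two partners at ωB97M-V/def2-TZVP//B3LYP-D3(BJ)/def2-SVP in the gas phase proved 2.7 kcal/mol too low. From one end of the path to the other, the step comes out with a -65.5 kcal/mol reaction energy in electronic energy between the minima at the two ends of the path at ωB97M-V/def2-TZVP//B3LYP-D3(BJ)/def2-SVP in the gas phase.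

One question remains, the look of the saddle point. By bond order is meant the Wiberg bond order in the IAO basis, by charge the IAO charge, at B3LYP-D3(BJ)/def2-SVP. Within partner A, the structure has a C8-N9 bond order of 1.44 at the transition state, a C1-C10 bond order of 1.11 and a C10-O5 bond order of 1.73. The alkyne carbons of partner B keep a C3-C6 bond order of 2.38. The two new contacts stand at a C1-C3 bond order of 0.32 and a C8-C6 bond order of 0.21. C1-C3 has covered 33% of the way to its product bond order, and C8-C6 has covered 20% of the way to its product bond order. On average the two forming bonds stand at 26% of their change in bond order. The blind forecast that the transition state would be early holds: this is an early transition state.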